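The forecaster's first thought came from one drawing: `CCOC(=O)[C:6]1=[CH:9][CH:7]=[CH:4]C[CH2:2]1>>CCOC(=O)[C:6]1=[CH:2]C[CH2:4][CH:7]=[CH:9]1`. The forecaster thought of a hydrogen walking across a ring while the double bonds moved one position around it. As drawn, from left to right, this step is a [1,5]-sigmatropic hydrogen shift.

What can be read off the drawing before anything is computed? The ring of the reactant has six carbons. The ester group sits on C6. The diene runs C6, C9, C7, C4, and C2 stands next to C6 and carries H2. H2-C2 breaks and H2-C4 forms. In the same step C2-C6 rises to a double bond and C9-C7 rises to a double bond, while C6-C9 drops to a single bond and C7-C4 drops to a single bond.

What has to be known then is the height of the climb and the place of the hydrogen at the top. The forecaster argued that a rigid ring of this size could not easily shorten the distance between C2 and C4. It reasoned that this would make the shift hard. The ester group should lower the barrier marginally by polarizing the diene.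

How symmetric should the transfer be? The forecaster thought the two ends of the shift were ring carbons of similar character. It reasoned that the ester group would act weakly on the migrating hydrogen. The hydrogen should therefore stand roughly midway. The forecaster reasoned that the ester group would conjugate less well in the product, and it inferred that the product would be the less stable side. The bond breaking at C2 should then, it thought, be a little shorter than the bond forming at C4, but this runs the Hammond postulate backwards: a less stable product points to a later transition state, with the breaking bond the longer one. The forecaster concluded that the transition state would be central.

Now the geometry. The calculation locates a saddle point with a single imaginary frequency of 1549i cm-1. The bond that breaks begins with an H2-C2 distance of 1.11 Å at the reactant end of the path and reaches an H2-C2 distance of 1.51 Å at the transition state. The forecast of 1.40 Å for H2-C2 was 0.11 Å too short. The bond that forms ends the path with an H2-C4 distance of 1.11 Å at the product end of the path, and the saddle point has an H2-C4 distance of 1.51 Å at the transition state. Concerning that bond, the forecast of 1.43 Å for H2-C4 was 0.08 Å too short, which counts as a hit.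

How is the motion over the top shared out? H2-C4 makes up 50% of the stretching of the two forming and breaking bonds in the imaginary mode, and H2-C2 makes up 50% of the stretching of the two forming and breaking bonds in the imaginary mode.

The next question needs a definition: the charges are IAO charges and the bond orders are of Wiberg's kind, in the IAO basis, at B3LYP-D3(BJ)/def2-SVP. How far have the bonds come at the saddle point? The two bonds to H2 show an H2-C4 bond order of 0.44 at the transition state and an H2-C2 bond order of 0.44. In the ring the optimised structure has a C2-C6 bond order of 1.35 and a C9-C7 bond order of 1.47. Beside them stand a C6-C9 bond order of 1.38 and a C7-C4 bond order of 1.37. H2-C4 has made 48% of its change in bond order, and H2-C2 has made 53% of its change in bond order. On average the two forming and breaking bonds stand at 50% of their change in bond order. On the look of the saddle point, the blind forecast that the transition state would be central holds: this is a central transition state. The path has a single stage, and along the path H2-C2 and H2-C4 change together.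

What happens to the charges on the atoms involved? H2 goes from a charge of 0.13 e on H2 at the reactant end of the path to a charge of 0.12 e on H2 at the transition state. C2 goes from a charge of -0.24 e on C2 at the reactant end of the path to a charge of -0.16 e on C2 at the transition state. C4 goes from a charge of -0.11 e on C4 at the reactant end of the path to a charge of -0.16 e on C4 at the transition state.

The last question is the height of the climb. Barriers are counted from the reactant at its lowest located minimum; unless something else is named they are given in electronic energy, in the gas phase, at ωB97M-V/def2-TZVP//B3LYP-D3(BJ)/def2-SVP. Does a surrounding medium alter that height? Going from the gas phase to a conductor-like polarizable continuum model of acetonitrile at B3LYP-D3(BJ)/def2-SVP, in electronic energy, moves the barrier, counted from the reactant at its lowest located minimum, by 0.0 kcal/mol, which counts as about the same. Going from the gas phase to a conductor-like polarizable continuum model of toluene at B3LYP-D3(BJ)/def2-SVP, in electronic energy, moves the barrier, counted from the reactant at its lowest located minimum, by 0.0 kcal/mol, which counts as about the same. And the height itself? With the saddle point and the minima on both sides kept as optimised at B3LYP-D3(BJ)/def2-SVP, the barrier in electronic energy above the reactant at its lowest located minimum in the gas phase comes to 44.3 kcal/mol at B3LYP-D3(BJ)/def2-SVP, 45.0 kcal/mol at B3LYP-D3(BJ)/def2-TZVP, 45.2 kcal/mol at M06-2X/def2-TZVP, 42.4 kcal/mol at PBE0-D3(BJ)/def2-SVP and 45.1 kcal/mol at ωB97M-V/def2-TZVP. The blind forecast of 37.0 kcal/mol for the barrier in electronic energy above the reactant at its lowest located minimum at ωB97M-V/def2-TZVP//B3LYP-D3(BJ)/def2-SVP in the gas phase was 8.1 kcal/mol too low.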